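Read from the drawing, `C/[CH:9]=[N+:5](/C)[O-:2].COC(=O)[C:3](C(F)(F)F)=[O:8]>>COC(=O)[C@:3]1(C(F)(F)F)[O:2][N:5](C)[C@@H:9](C)[O:8]1` places a methyl group and a hydrogen on C9 and a methyl group on the neighbouring N5 of the nitrone, while C3 of the other molecule carries a trifluoromethyl group and a methoxycarbonyl group. As drawn, from left to right, this step is a 1,3-dipolar cycloaddition of a nitrone to a carbonyl group. The molecule on the left is an open-chain nitrone: C9 is double-bonded to N5, N5 bears a formal positive charge, and O2, singly bonded to N5, bears a formal negative charge. Its partner is a methyl ester in which C3, the carbon next to the ester carbonyl group, is a ketone carbon double-bonded to O8. The right-hand side is one neutral molecule, built around a saturated five-membered ring of two carbons, two oxygens and one nitrogen. Two bonds form, C9-O8 and O2-C3. In the ring, O2 stands between C3 and N5, and O8 stands between C3 and C9. C9-N5 drops to a single bond. O8-C3 drops to a single bond as well. The formal charges on N5 and O2 are gone on the product side, where N5 has three single bonds, to O2, to C9 and to its methyl group. C3 and C9 each have four different neighbours in the product, and the drawing fixes the configuration at each of these two stereocentres. Each reaction energy is taken between the separate, relaxed molecules of the two sides; electronic energies in the gas phase are used throughout; the geometries come from B3LYP-D3(BJ)/def2-SVP and stay the same at both levels. For this step the calculation gives a reaction energy of -17.4 kcal/mol at B3LYP/def2-SVP and of -24.7 kcal/mol at B3LYP-D3(BJ)/def2-SVP: the reaction energy shifts by -7.3 kcal/mol. In this class, with 36 steps counted, the shift has a median of -6.6 kcal/mol, eight of ten from -7.4 kcal/mol to -5.2 kcal/mol; this step, one of those counted, lies inside that span. As to a further step of the class, the class's rule gives that step's reaction energy at B3LYP-D3(BJ)/def2-SVP as the one at B3LYP/def2-SVP less 6.6 kcal/mol, usually to within 1.4 kcal/mol (how far that span reaches from its median); such a margin covers the move from one level to the other and says nothing of the error left at the second. Applied to this step, the rule turns -17.4 kcal/mol into -24.0 kcal/mol (less 6.6 kcal/mol), where B3LYP-D3(BJ)/def2-SVP gives -24.7 kcal/mol; the two values lie 0.7 kcal/mol apart, inside the margin.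

How often such an estimate holds was counted on some computed cases of the class; for further cases it may hold less often.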